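What do the drawn structures alone tell us? In `CC(=O)[N-:4][N+:1](C)=[CH2:6]` the positively charged N1 carries a methyl group and the methylene carbon C6, and the negatively charged N4 beside it carries an acetyl group. In `Cl[C:7]#[CH:2]` a chlorine sits on C7 and a hydrogen on C2. C6-C2 forms and N4-C7 forms in the same step. The product `CC(=O)[N:4]1[N:1](C)[CH2:6][CH:2]=[C:7]1Cl` is a five-membered ring without formal charges.

How high should the climb be? The forecaster reasoned that the acetyl group spreads the negative charge of N4 into its carbonyl group, and it reasoned that a dipole calmed in this way would react less readily than a bare one. The forecaster thought that the chlorine would polarise the alkyne toward just this pairing of ends. A climb of middling height was expected on these grounds. For the reaction energy the forecaster argued that two new single bonds would replace two pi bonds, that the separation of charge would vanish and that the ring would cost next to nothing.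

Before any energy, what has to be fixed is the convention: the level is ωB97M-V/def2-TZVP//B3LYP-D3(BJ)/def2-SVP in the gas phase and the energies are given in electronic energy, unless something else is named; a barrier is counted from the separated molecules. For the saddle point the calculation finds a 13.2 kcal/mol barrier in electronic energy above the separated molecules at ωB97M-V/def2-TZVP//B3LYP-D3(BJ)/def2-SVP in the gas phase. On that height, the blind forecast of 19.0 kcal/mol for the barrier in electronic energy above the separated molecules at ωB97M-V/def2-TZVP//B3LYP-D3(BJ)/def2-SVP in the gas phase lies 5.8 kcal/mol over the calculated value. Across the whole step there is a reaction energy of -62.7 kcal/mol in electronic energy between the separate, relaxed molecules of the two sides at ωB97M-V/def2-TZVP//B3LYP-D3(BJ)/def2-SVP in the gas phase. The blind forecast of -41.0 kcal/mol for the reaction energy in electronic energy between the separate, relaxed molecules of the two sides at ωB97M-V/def2-TZVP//B3LYP-D3(BJ)/def2-SVP in the gas phase lies 21.7 kcal/mol over the calculated value.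

Which kind of energy is meant by the barrier? With vibrations at rest included, going from electronic energy to electronic energy with zero-point energy at B3LYP-D3(BJ)/def2-SVP in the gas phase moves the barrier, counted from the separated molecules, by 0.7 kcal/mol, which counts as about the same. One kind further, going from electronic energy to enthalpy at B3LYP-D3(BJ)/def2-SVP in the gas phase moves the barrier, counted from the separated molecules, by 0.2 kcal/mol, which counts as about the same. Next in line, going from electronic energy to free energy (harmonic, 1 atm) at B3LYP-D3(BJ)/def2-SVP in the gas phase raises the barrier, counted from the separated molecules, by 12.0 kcal/mol. With the soft vibrations treated differently, going from electronic energy to free energy (low modes after Grimme, 1 atm) at B3LYP-D3(BJ)/def2-SVP in the gas phase raises the barrier, counted from the separated molecules, by 12.1 kcal/mol.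

How does the number depend on the level, the geometries being kept? Side by side, the barrier in electronic energy above the separated molecules in the gas phase, always with the saddle point and the minima on both sides as optimised at B3LYP-D3(BJ)/def2-SVP, comes to 7.9 kcal/mol at B3LYP-D3(BJ)/def2-SVP, 15.1 kcal/mol at B3LYP/6-31G(d), 11.0 kcal/mol at M06-2X/6-31G(d), 7.3 kcal/mol at PBE0-D3(BJ)/def2-SVP and 13.2 kcal/mol at ωB97M-V/def2-TZVP. Against the geometry's own level, going from B3LYP-D3(BJ)/def2-SVP to B3LYP/6-31G(d)//B3LYP-D3(BJ)/def2-SVP, in electronic energy in the gas phase, raises the barrier, counted from the separated molecules, by 7.2 kcal/mol. Likewise, going from B3LYP-D3(BJ)/def2-SVP to M06-2X/6-31G(d)//B3LYP-D3(BJ)/def2-SVP, in electronic energy in the gas phase, raises the barrier, counted from the separated molecules, by 3.1 kcal/mol. For the remaining functional, going from B3LYP-D3(BJ)/def2-SVP to PBE0-D3(BJ)/def2-SVP//B3LYP-D3(BJ)/def2-SVP, in electronic energy in the gas phase, moves the barrier, counted from the separated molecules, by 0.6 kcal/mol, which counts as about the same.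

One question is left: to which concentration does a free energy refer? The standard state for dissolved species sets each of them at a concentration of one mole per litre in place of a gas at one atmosphere. Quoted that way, the same saddle point has a 23.4 kcal/mol barrier in free energy (low modes after Grimme, 1 M) above the separated molecules at ωB97M-V/def2-TZVP//B3LYP-D3(BJ)/def2-SVP in the gas phase.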